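Which groups sit on the reacting atoms of `C[SiH:7](C)[CH2:4][C:9](c1ccccc1F)=[O:8]>>C[SiH:7](C)[O:8][C:9](c1ccccc1F)=[CH2:4]`? On the left, Si7 carries two methyl groups and one hydrogen, and its fourth bond goes to the methylene carbon C4. C4 carries two hydrogens and links Si7 to the carbonyl carbon C9. C9 has a double bond to O8 and a single bond to a benzene ring. That ring bears a fluorine on the carbon next to the one attached to C9. The reactant is a ketone with a silicon-bearing methylene group on one side and a fluorinated aryl group on the other.

The step drawn here, read from left to right, is a 1,3-shift of a silyl group from carbon to oxygen.

Which bonds change, and between which atoms? Si7-C4 breaks and Si7-O8 forms. C4-C9 rises to a double bond, and C9-O8 drops to a single bond. The product, `[CH2:4]=[C:9]([O:8][SiH:7](C)C)c1ccccc1F`, therefore has O8 as a bridge between Si7 and C9, and C4 as a methylene end joined to C9 by the new double bond.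

Does the count of atoms or rings change? The two sides are isomers: the same atoms stand on the left and on the right. The benzene ring is the one ring in either drawing.

What stays in place at the reacting atoms? The silicon has its two methyl groups and its hydrogen on both sides, C4 has its two hydrogens, and C9 has the fluorinated ring.

Counted from the reactant at its lowest located minimum: electronic energies, gas phase, geometries from B3LYP-D3(BJ)/def2-SVP throughout. This step's barrier reads 31.4 kcal/mol at B3LYP/def2-SVP and 33.1 kcal/mol at B3LYP-D3(BJ)/def2-SVP, a move by +1.7 kcal/mol. Its class, 83 steps computed alike, has a median of +1.0 kcal/mol for that change, with eight of ten from +0.1 kcal/mol to +1.7 kcal/mol: this step lies at the upper edge of that span. What to allow for on a next step of this class computed alike: 0.9 kcal/mol around the barrier at B3LYP/def2-SVP with the class's median added, as in eight of ten or more of these steps. For this step the sum is 32.4 kcal/mol and the barrier at B3LYP-D3(BJ)/def2-SVP 33.1 kcal/mol: 0.7 kcal/mol apart, within the allowance; without the median added the miss is 1.7 kcal/mol; this step is itself among the 83 steps counted.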